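The first reaction is `[H]/[O+:1]=[C-:8]\C(C)(C=[CH2:3])NN>>CC1(NN)C=[CH:3][CH:8]1[OH:1]`, and the second reaction is `N[C:10](N)=[CH:7][N:4]=[CH2:5]>>N[C:10]1(N)[CH2:5][N:4]=[CH:7]1`. Which barrier is the higher, that of the closure to the four-carbon ring bearing a hydroxyl group or that of the closure to the four-membered ring containing a nitrogen, and by how much does the gap between them move on the way from electronic energy to free energy?

I read a drawing the way I read any starting material, group by group. On the left of the first reaction's arrow stands an open chain with no ring in it. Its hub is a fully substituted carbon bearing four groups: a methyl group, a hydrazinyl group, a vinyl group and a one-carbon unit. That one-carbon unit is the strange part of the drawing. It is C8, doubly bonded to O1, with a formal minus on C8 and a formal plus on O1, and O1 carries a hydrogen of its own. The vinyl group ends in C3, a terminal carbon with two hydrogens, one of them named H3.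

On the right a ring of four carbons has appeared: the fully substituted carbon, the inner vinyl carbon, C3 and C8. The methyl and hydrazinyl groups sit on the fully substituted carbon exactly where they were. Four bonds change on the way. C8-C3 forms, and that new bond closes the ring. C3-H3 breaks. C8-H3 forms, which puts H3 on C8. C8-O1 drops to a single bond, and O1 ends up as the oxygen of a hydroxyl group on the ring, with its own hydrogen still on it. Both formal charges are gone from the product. C3 keeps its double bond to the inner vinyl carbon, now a ring double bond, and has one hydrogen left. C8 now carries a hydrogen, a hydroxyl group and two ring neighbours. Counting bonds to hydrogen off the drawing gives ten on the left: three on the methyl group, three on the hydrazinyl group, three on the vinyl group and one on O1. The right side also has ten, the hydrogen lost from C3 being the one gained by C8.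

The second reaction starts from a plain chain of four heavy atoms in a row: C10, C7, N4 and C5. C10 carries two amino groups and is doubly bonded to C7. C7 carries one hydrogen and is singly bonded to N4. N4 is doubly bonded to C5, a methylene end. The drawing has two double bonds joined through the C7-N4 single bond, and it shows no formal charge anywhere.

On the right the two ends of the chain have met. C10-C5 forms, the one new bond of the reaction, and it closes a four-membered ring of C10, C5, N4 and C7. The other three changes are changes of bond order around that ring. C10-C7 drops to a single bond. C7-N4 rises to a double bond. C5-N4 drops to a single bond. Nothing breaks. Each hydrogen ends on the atom that carried it: two on C5, one on C7 and four on the amino groups, seven bonds to hydrogen on each side. Both amino groups remain on C10, now a saturated ring carbon. What is new at the end is a ring with a nitrogen in it and a carbon-nitrogen double bond one position along the chain.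

Laid next to each other, the two drawings share a few features. Each begins as an open chain and ends in a four-membered ring. Each closes that ring with one new carbon-carbon bond. Each carries nitrogen groups that no bond change touches: the hydrazinyl group in the first reaction, the two amino groups in the second. They part in plenty of other ways. The first reaction has eight heavy atoms, the second six. The first ring is all carbon, the second contains a nitrogen. The first drawing starts with formal charges, the second with none. In the first reaction a hydrogen moves from one carbon to another, and in the second each hydrogen ends where it began.

Set side by side, in the first reaction a hydrogen is among the atoms whose bonds form or break, in the second reaction none is; both start from one molecule and end as one; the two are paired because their electronic barriers lie within 5.0 kcal/mol, their heavy atoms within three, they share no molecule and are not of one class.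

Each barrier is counted from the minimum at the reactant end of the path; all stand at ωB97M-V/def2-TZVP on geometries from B3LYP-D3(BJ)/def2-SVP in the gas phase. Temperature 298.15 K; zero-point and thermal terms from a frequency calculation at B3LYP-D3(BJ)/def2-SVP.

The first reaction's barrier in kcal/mol: electronic energy 36.9; with zero-point energy 34.4; enthalpy 34.2; free energy (harmonic, 1 atm) 34.6; free energy (low modes after Grimme, 1 M) 34.6. From electronic energy to free energy, the second reaction's barrier in kcal/mol reads 41.9 (electronic energy), 40.8 (zero-point energy added), 40.4 (enthalpy), 41.3 (free energy, harmonic, 1 atm), 41.3 (free energy, low modes after Grimme, 1 M).

A move of the standard state from 1 atm to 1 M changes neither free-energy barrier: one species goes in and one saddle point comes out in each reaction. The low modes' treatment after Grimme moves the first reaction's barrier by 0.0 and the second's by 0.0 kcal/mol in the last step, apart from the standard state.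

In electronic energy the second reaction's barrier is the higher by 5.0 kcal/mol, in free energy (low modes after Grimme, 1 M) by 6.7 kcal/mol: the gap has grown by 1.7 kcal/mol. Step by step, the first reaction's barrier less the second's changes by -1.4 with zero-point energy, by +0.2 on the way to enthalpy, by -0.5 on the way to free energy and by 0.0 kcal/mol in the last step: together -1.7 kcal/mol, from -5.0 kcal/mol in electronic energy to -6.7 kcal/mol in free energy (low modes after Grimme, 1 M); a plus raises the first reaction's barrier against the second's. The largest of the four parts is that of zero-point energy; that step leads in 74 of every 100 pairs of this kind (a hydrogen at the changing bonds in one reaction alone; both from one molecule to one) drawn as this one is, computed alike, in which one step leads at all. Zero-point energy shifts the first reaction's barrier by -2.5 and the second reaction's by -1.1 kcal/mol; 1.4 kcal/mol lies between the two steps, and the lower one is the first reaction's.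

C3-H3 sits on the terminal carbon of the vinyl group in the drawing of the reactant, one of the pair of hydrogens on that end. Above 2,500 cm-1 the first reaction has ten modes in the reactant and nine at the saddle point, the second seven and seven; in both the first count equals the number of bonds to hydrogen atoms; the first reaction has one such mode fewer at its saddle point and one bond to hydrogen that breaks, C3-H3; the second reaction has none fewer and none that breaks.

In the first reaction's drawing hydrogens sit on carbon, nitrogen and oxygen, and in the second reaction's drawing on carbon and nitrogen. Sorted into stretches of bonds to hydrogen and everything else, the first reaction's zero-point step has -4.3 from the modes above 2,500 cm-1 and +1.8 kcal/mol from all other modes together, the second's +0.1 and -1.2 kcal/mol: the part of the modes above 2,500 cm-1 is the lower in the first reaction, by 4.4 kcal/mol.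

Our pair has a moving hydrogen in one drawing alone, and the zero-point step is the lower where a hydrogen is among the atoms whose bonds form or break, as in 79 of 100 pairs of this kind; here every pair of the kind is counted, whichever step leads, and only the two zero-point steps are compared. Stretches of bonds to hydrogen make up the modes above 2,500 cm-1; the first reaction's saddle point has one such stretch fewer than the reactant, that of the bond to hydrogen that breaks, and that stretch's zero-point energy comes off the barrier; of the 4.4 kcal/mol that the modes above 2,500 cm-1 put between the two zero-point steps, all other modes together take back 3.0 kcal/mol.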